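In `FC(F)(F)[C:5]1=[C:2](C(F)(F)F)[C@@:1]2(c3ccncc3)O[C@@H:3]1[CH:6]=[CH:7]2`, C1 carries a pyridyl ring and C3 carries a hydrogen. These two carbons are the bridgeheads of a bicycle: an oxygen joins them directly, and two carbon bridges of two atoms each join them as well. In one of these bridges C2 stands on C1 and C5 on C3, a double bond links C2 and C5, and each of the two carbons bears a trifluoromethyl group. In the other bridge C7 stands on C1 and C6 on C3, a double bond links C6 and C7, and each of these carbons bears a hydrogen.

What can leave? Either carbon bridge can go off as an alkyne, while the remaining bridge and the oxygen close up to a furan. In the loss of more substituted bridge, C1-C2 and C3-C5 break. C1-C7 and C6-C3 gain double-bond character, C7-C6 drops to a single bond, and the bridge of C2 and C5 departs as the alkyne with two trifluoromethyl groups. The furan keeps the pyridyl ring on C1. Written with labels, the step is `FC(F)(F)[C:5]1=[C:2](C(F)(F)F)[C@@:1]2(c3ccncc3)O[C@@H:3]1[CH:6]=[CH:7]2>>FC(F)(F)[C:5]#[C:2]C(F)(F)F.c1cc(-[c:1]2o[cH:3][cH:6][cH:7]2)ccn1`.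

In the loss of less substituted bridge, C1-C7 and C3-C6 break. C1-C2 and C5-C3 gain double-bond character, C2-C5 drops to a single bond, and the bridge of C6 and C7 departs as acetylene. This furan carries the pyridyl ring on C1 and the two trifluoromethyl groups on C2 and C5. Written the same way, the step is `FC(F)(F)[C:5]1=[C:2](C(F)(F)F)[C@:1]2(c3ccncc3)O[C@H:3]1[CH:6]=[CH:7]2>>FC(F)(F)[c:5]1[c:2](C(F)(F)F)[c:1](-c2ccncc2)o[cH:3]1.[CH:7]#[CH:6]`. The reactants drawn for the two paths are mirror images, and either enantiomer can take either path.

Which of the two should have the lower barrier? The forecaster reasoned that the trifluoromethyl groups would polarise and weaken the bonds from C2 and C5 to the bridgeheads. It reasoned that the pyridyl ring on C1 would conjugate into the new furan. The forecaster mistook C1-C7 and C3-C6 for ordinary unactivated bonds; though their bridge lacks trifluoromethyl groups, both bonds run to allylic, oxygen-bearing carbons in a strained bicycle. It argued that acetylene would be a poor partner to release, and that the furan with two trifluoromethyl groups would be deactivated. The forecaster expected that the loss of more substituted bridge path would have the clearly lower barrier, and that a clear gap would separate it from the other path. The level is ωB97M-V/def2-TZVP//B3LYP-D3(BJ)/def2-SVP in the gas phase and the energies are given in electronic energy, unless something else is named; a barrier is counted from the reactant at its lowest located minimum. The blind forecast that the loss of more substituted bridge path would have the lower barrier holds: the barrier in electronic energy above the reactant at its lowest located minimum at ωB97M-V/def2-TZVP//B3LYP-D3(BJ)/def2-SVP in the gas phase on the loss of more substituted bridge path, 35.9 kcal/mol, is lower than that on the loss of less substituted bridge path, 39.7 kcal/mol. On the size of the gap, the blind forecast of 5.0 kcal/mol for the gap by which the loss of more substituted bridge path would lie below the other, both barriers taken in electronic energy above the reactant at its lowest located minimum at ωB97M-V/def2-TZVP//B3LYP-D3(BJ)/def2-SVP in the gas phase, came out 1.2 kcal/mol too large, which counts as a hit.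

Now the two barriers as a pair. The loss of more substituted bridge path is favoured over the loss of less substituted bridge path, of the paths computed, and the barrier in electronic energy above the reactant at its lowest located minimum at ωB97M-V/def2-TZVP//B3LYP-D3(BJ)/def2-SVP in the gas phase of the loss of less substituted bridge path lies 3.8 kcal/mol above that of the loss of more substituted bridge path.

How far has each path come at its transition state? Bond orders are Wiberg bond orders in the IAO basis, at B3LYP-D3(BJ)/def2-SVP. The path that sheds the bridge of C2 and C5 has 2.33 Å for C1-C2 and 2.02 Å for C3-C5 at the transition state of the loss of more substituted bridge path. There, on average the two breaking bonds stand at 62% of their change in bond order. The transition state of the loss of more substituted bridge path is late.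

The path that sheds the bridge of C6 and C7 has 2.19 Å for C1-C7 and 2.06 Å for C3-C6 at the transition state of the loss of less substituted bridge path. There, on average the two breaking bonds stand at 59% of their change in bond order. The transition state of the loss of less substituted bridge path is central.

Set side by side, the two saddle points can be asked about their progress and then about their balance. The mean share of their change in bond order that the two breaking bonds have made at the transition state of the loss of more substituted bridge path, 62%, and that at the transition state of the loss of less substituted bridge path, 59%, are about the same. As for the balance between the two breaking bonds of each path, the synchronicity at the transition state of the loss of more substituted bridge path, 0.88, is smaller than that at the transition state of the loss of less substituted bridge path, 0.94.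

What of the separated products? The reaction energy in electronic energy between the separate, relaxed molecules of the two sides at ωB97M-V/def2-TZVP//B3LYP-D3(BJ)/def2-SVP in the gas phase on the loss of more substituted bridge path, 23.0 kcal/mol, is higher than that on the loss of less substituted bridge path, 14.9 kcal/mol.

The calculation holds a second pair of barriers for the same two paths. The barrier in electronic energy above the reactant at its lowest located minimum at B3LYP-D3(BJ)/def2-SVP in the gas phase on the loss of more substituted bridge path, 28.8 kcal/mol, is lower than that on the loss of less substituted bridge path, 34.0 kcal/mol.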